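`COC(=O)C[C:2]#[N+:5][S-:6].C[CH:4]=[CH2:3]`

The single change is the group on C4 of the alkene: the methyl member carries a methyl group there, in `C=CC`, and the methoxycarbonyloxy member carries a methoxycarbonyloxy group, in `C=COC(=O)OC`. Everything else is shared, including the partner `COC(=O)CC#[N+][S-]`. For the methyl member the whole step reads `COC(=O)C[C:2]#[N+:5][S-:6].C[CH:4]=[CH2:3]>>COC(=O)C[C:2]1=[N:5][S:6][C@H:4](C)[CH2:3]1`, and the other member differs from it at that one group.

Two bonds form in this step: C2-C3 and S6-C4. C3-C4 drops to a single bond, and C2-N5, drawn triple in the partner, is drawn double in the product. The product `COC(=O)C[C:2]1=[N:5][S:6][C@H:4](C)[CH2:3]1` holds a five-membered ring. The varied group stands on C4, an atom that gains a bond. S6-C4 forms at the very carbon that bears the group, and C2-C3 forms at C3, its neighbour.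

What does a group on a reacting carbon do to the barrier? Does it touch the bond at its own carbon, the bond at the neighbouring carbon, or both? Where does it show at the transition state?

For both reactions, barriers are counted from the separated molecules; unless something else is named they are given in electronic energy, in the gas phase, at ωB97M-V/def2-TZVP//B3LYP-D3(BJ)/def2-SVP. In the calculation, from the methyl member to the methoxycarbonyloxy member the barrier in electronic energy above the separated molecules at ωB97M-V/def2-TZVP//B3LYP-D3(BJ)/def2-SVP in the gas phase goes down by 2.0 kcal/mol, from 9.2 kcal/mol to 7.2 kcal/mol.

Now the transition states. The bond orders are of Wiberg's kind, in the IAO basis and the charges are IAO charges, at B3LYP-D3(BJ)/def2-SVP. Placed on the path, the transition state is early in both members. The bond to look at is S6-C4, at the carbon that carries the group. Then comes C2-C3, at the neighbouring carbon. How long is each, and what charge sits on C2 and S6, the atoms at their far ends? In the optimised structures, the two members are about the same in the C2-C3 distance, the S6-C4 distance, the charge on C2 and the charge on S6, all at the transition state.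

That leaves the two alkene carbons. C4 bears the group itself: what charge does it hold? The charge on C4 at the transition state of the methyl member, -0.10 e, is more negative than that at the transition state of the methoxycarbonyloxy member, 0.06 e. And C3, the methylene end? The charge on C3 at the transition state of the methoxycarbonyloxy member, -0.35 e, is more negative than that at the transition state of the methyl member, -0.32 e.

Where does each step end, once the ring is closed? For the finished rings, the reaction energy in electronic energy between the separate, relaxed molecules of the two sides at ωB97M-V/def2-TZVP//B3LYP-D3(BJ)/def2-SVP in the gas phase for the methyl member, -55.9 kcal/mol, and that for the methoxycarbonyloxy member, -55.9 kcal/mol, are about the same.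

How far does the change in barrier hang on the method? Among the computed barriers, the barrier in electronic energy above the separated molecules at B3LYP-D3(BJ)/def2-SVP in the gas phase for the methyl member, 4.7 kcal/mol, is higher than that for the methoxycarbonyloxy member, 0.9 kcal/mol.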